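The two molecules are `C[CH:9]=[O:4]` and `[H]/N=[CH:6]/[CH3:5]`. In the first, the carbonyl carbon C9 bears a methyl group and one hydrogen and is doubly bonded to O4. In the second, the imine carbon C6 bears H6 and is doubly bonded to a nitrogen that carries a hydrogen of its own; next to C6 stands the methyl carbon C5, and H5 is one of its hydrogens. The products are `C[CH2:9][OH:4]` and `N=[C:6]=[CH2:5]`, so two hydrogens pass from the imine to the carbonyl group. C9-H6 forms and O4-H5 forms. H6-C6 breaks and C5-H5 breaks. C9-O4 drops to a single bond, and C5-C6 rises to a double bond, which leaves C6 with two double bonds in the second product. At the saddle point the reacting atoms C9, O4, H5, C5, C6 and H6 form a ring of six atoms.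

The drawn structures say which bonds change; they are silent on the cost. How high is the barrier of this double transfer, and how much does the number move when the level changes while the structures are kept? One convention is needed for what comes next: unless something else is named, an energy here is an electronic energy at B3LYP-D3(BJ)/def2-SVP in the gas phase, and a barrier is counted from the separated molecules. The saddle point and the minima on both sides were optimised at that level, and every other level is a single point on those structures.

For the geometry's own level the calculation gives a barrier in electronic energy above the separated molecules at B3LYP-D3(BJ)/def2-SVP in the gas phase that comes to 48.5 kcal/mol. The energy balance of the step comes out as a reaction energy of 19.7 kcal/mol in electronic energy between the separate, relaxed molecules of the two sides at B3LYP-D3(BJ)/def2-SVP in the gas phase.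

What remains when the dispersion term is left out? The calculation then gives a barrier in electronic energy above the separated molecules at B3LYP/def2-SVP//B3LYP-D3(BJ)/def2-SVP in the gas phase that comes to 52.3 kcal/mol. Stated as a difference, at B3LYP-D3(BJ)/def2-SVP, in electronic energy, the D3(BJ) dispersion term lowers the barrier, counted from the separated molecules, by 3.8 kcal/mol. The balance of the step is a reaction energy of 19.6 kcal/mol in electronic energy between the separate, relaxed molecules of the two sides at B3LYP/def2-SVP//B3LYP-D3(BJ)/def2-SVP in the gas phase.

The next level in the series yields a barrier in electronic energy above the separated molecules at M06-2X/def2-TZVP//B3LYP-D3(BJ)/def2-SVP in the gas phase that comes to 56.3 kcal/mol. According to the calculation, in electronic energy in the gas phase, the change from B3LYP-D3(BJ)/def2-SVP to M06-2X/def2-TZVP//B3LYP-D3(BJ)/def2-SVP raises the barrier, counted from the separated molecules, by 7.8 kcal/mol. With it comes a reaction energy of 15.6 kcal/mol in electronic energy between the separate, relaxed molecules of the two sides at M06-2X/def2-TZVP//B3LYP-D3(BJ)/def2-SVP in the gas phase.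

The remaining level yields a barrier in electronic energy above the separated molecules at ωB97M-V/def2-TZVP//B3LYP-D3(BJ)/def2-SVP in the gas phase that comes to 57.8 kcal/mol, and beside it stands a reaction energy of 18.3 kcal/mol in electronic energy between the separate, relaxed molecules of the two sides at ωB97M-V/def2-TZVP//B3LYP-D3(BJ)/def2-SVP in the gas phase. Against the geometry's own level, in electronic energy in the gas phase, the change from B3LYP-D3(BJ)/def2-SVP to ωB97M-V/def2-TZVP//B3LYP-D3(BJ)/def2-SVP raises the barrier, counted from the separated molecules, by 9.3 kcal/mol.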